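Bonds to make and break in `Cl[C:5]#[N+:6][O-:8].FC(F)(F)[N:9]=[CH2:3]>>FC(F)(F)[N:9]1[C:5](Cl)=[N:6][O:8][CH2:3]1`: C5-N9 and O8-C3 form, and no bond breaks as drawn.

As drawn, from left to right, this step is a 1,3-dipolar cycloaddition of a nitrile oxide to an imine.

The nitrile oxide is `[O-:8][N+:6]#[C:5]Cl`: a chain of four heavy atoms, with chlorine on C5, a triple bond from C5 to N6, and a single bond from N6 to O8. As drawn, N6 carries the formal plus charge and O8 the formal minus charge, so the molecule is neutral overall, with its two charges on neighbouring atoms. C5 and O8 are the two ends of the reacting unit, and N6 stands between them.

The imine is `[CH2:3]=[N:9]C(F)(F)F`. C3 is a methylene end bearing two hydrogens and double-bonded to N9, and N9 carries the trifluoromethyl group. The carbon of that group is outside the reacting atoms.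

The labels fix the pairing: C5 pairs with N9, and O8 pairs with C3. So the carbon end of the nitrile oxide bonds to the imine nitrogen, and the oxygen end bonds to the methylene carbon. In the same step, C5-N6 drops to a double bond and N9-C3 drops to a single bond. O8-N6 is drawn single on both sides. Chlorine stays on C5, and the trifluoromethyl group stays on N9.

At the saddle point the reacting atoms form a ring of five atoms.

The product `FC(F)(F)[N:9]1[C:5](Cl)=[N:6][O:8][CH2:3]1` is a new five-membered ring, uncharged as drawn. C5 now bears chlorine, N9 and a double bond to N6, while C3 is a methylene between O8 and N9.

B3LYP-D3(BJ)/def2-SVP for energies, geometries and harmonic frequencies alike, ideal gases at 298.15 K and 1 atm each; in this class two molecules meet at the saddle point, and barriers count from the separated molecules. From electronic to Gibbs free energy a barrier adds three changes: zero-point energy, thermal enthalpy, and entropy times minus the temperature. A correction of +14.2 kcal/mol leads from 3.6 kcal/mol in electronic energy to 17.8 kcal/mol in free energy. The entropy term alone comes to +14.3 kcal/mol: at the saddle point two molecules move as one unit, and free motion has turned into vibration. In the 57 reactions counted for this class the median correction is +13.4 kcal/mol, four in five from +11.7 kcal/mol to +14.5 kcal/mol; here it lies inside that range. Adding 13.4 kcal/mol to the electronic barrier of each of these reactions gave the one in free energy to within 1.7 kcal/mol in at least four cases in five: the margin to keep. This reaction's own sum, 17.0 kcal/mol, misses the computed 17.8 kcal/mol by 0.8 kcal/mol: inside the margin.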